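How high is the barrier of this reaction, and what exactly does that number mean?

Let us begin with what is drawn: `CO/[CH:1]=[CH:4]/[CH:7]=[CH2:5].N#Cc1cccc([CH:2]=[O:8])c1>>CO[C@@H:1]1[CH:4]=[CH:7][CH2:5][C@H:2](c2cccc(C#N)c2)[O:8]1`. A methoxy group sits on C1, at one end of the chain C1, C4, C7, C5, and the other end, C5, is a bare methylene end. C2 is the aldehyde carbon. It carries O8 and a benzene ring, and that ring has a cyano group in the meta position. Two bonds form, C5-C2 and C1-O8. C7-C4 rises to a double bond, while C5-C7, C4-C1 and C2-O8 each drop to a single bond. The drawn product is a six-membered ring, and C1 ends up holding two oxygens, the methoxy oxygen and O8.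

As drawn, from left to right, this step is a hetero-Diels-Alder reaction of a diene with a heterodienophile.

Before any calculation, what might one say from these structures? The forecaster expected a slow addition without a catalyst. It reasoned that the cyano group would make C2 more electrophilic, and that this would shave the barrier. The forecaster reasoned that swapping two pi bonds for two sigma bonds should release energy, and that the strong carbonyl pi bond should keep the gain under that of an all-carbon partner.

Now for a first number, and keep in mind that everything below measures one saddle point. To fix the terms, what follows is electronic energy at ωB97M-V/def2-TZVP on geometries from B3LYP-D3(BJ)/def2-SVP in the gas phase, with each barrier counted from the separated molecules, wherever nothing else is named. On that footing the step has a 16.3 kcal/mol barrier at ωB97M-V/def2-TZVP//B3LYP-D3(BJ)/def2-SVP in the gas phase, in electronic energy, above the separated molecules.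

The blind forecast of 25.0 kcal/mol for the barrier in electronic energy above the separated molecules at ωB97M-V/def2-TZVP//B3LYP-D3(BJ)/def2-SVP in the gas phase turned out 8.7 kcal/mol too high.

The complex of the two partners offers a second starting point, and from there the same saddle point has an 18.7 kcal/mol barrier at ωB97M-V/def2-TZVP//B3LYP-D3(BJ)/def2-SVP in the gas phase, in electronic energy, above the complex of the two partners.

The two starting points can also be compared on the level that produced the geometries. Counted from the complex of the two partners the barrier in electronic energy at B3LYP-D3(BJ)/def2-SVP in the gas phase is 4.7 kcal/mol higher than counted from the separated molecules. One caution: in a basis of this size each partner borrows the other's basis functions once the two are close, which lowers the complex and the transition state by a few kcal/mol against the separated molecules (basis-set superposition).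

The next thing to vary is the level of theory. With the saddle point and the minima on both sides kept as optimised at B3LYP-D3(BJ)/def2-SVP, the barrier in electronic energy above the separated molecules in the gas phase comes to 11.9 kcal/mol at B3LYP-D3(BJ)/def2-SVP, 20.9 kcal/mol at B3LYP/6-31G(d), 17.1 kcal/mol at M06-2X/def2-TZVP, 9.6 kcal/mol at PBE0-D3(BJ)/def2-SVP and 16.3 kcal/mol at ωB97M-V/def2-TZVP.

That row can also be read as shifts, one level at a time. In electronic energy in the gas phase, the change from B3LYP-D3(BJ)/def2-SVP to B3LYP/6-31G(d)//B3LYP-D3(BJ)/def2-SVP raises the barrier, counted from the separated molecules, by 9.0 kcal/mol. Next, in electronic energy in the gas phase, the change from B3LYP-D3(BJ)/def2-SVP to M06-2X/def2-TZVP//B3LYP-D3(BJ)/def2-SVP raises the barrier, counted from the separated molecules, by 5.2 kcal/mol. Last, in electronic energy in the gas phase, the change from B3LYP-D3(BJ)/def2-SVP to PBE0-D3(BJ)/def2-SVP//B3LYP-D3(BJ)/def2-SVP lowers the barrier, counted from the separated molecules, by 2.3 kcal/mol.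

And where does the step lead? The step has a reaction energy of -23.0 kcal/mol at ωB97M-V/def2-TZVP//B3LYP-D3(BJ)/def2-SVP in the gas phase, in electronic energy, between the minima at the two ends of the path. It also shows a reaction energy of -18.8 kcal/mol at B3LYP-D3(BJ)/def2-SVP in the gas phase, in electronic energy, between the minima at the two ends of the path. The calculation adds a reaction energy of -26.8 kcal/mol at ωB97M-V/def2-TZVP//B3LYP-D3(BJ)/def2-SVP in the gas phase, in electronic energy, between the separate, relaxed molecules of the two sides. The blind forecast of -21.0 kcal/mol for the reaction energy in electronic energy between the separate, relaxed molecules of the two sides at ωB97M-V/def2-TZVP//B3LYP-D3(BJ)/def2-SVP in the gas phase turned out 5.8 kcal/mol too high.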